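`C[N-:5][N+:9]#[C:6]C(F)(F)F.FC(F)C[C:3]#[CH:2]`

Five atoms, N5, N9, C6, C2 and C3, make up the ring in which the bonds change at the saddle point of the step `C[N-:5][N+:9]#[C:6]C(F)(F)F.FC(F)C[C:3]#[CH:2]>>C[n:5]1[n:9][c:6](C(F)(F)F)[cH:2][c:3]1CC(F)F`. As drawn, from left to right, this step is a 1,3-dipolar cycloaddition of a nitrile imine to an alkyne.

The structures show what has to happen. The methyl group stands on N5 and the trifluoromethyl group on C6, while the alkyne carries its hydrogen on C2 and the difluoroethyl chain on C3. Two bonds form, C6-C2 and N5-C3, so the alkyne carbon with the hydrogen ends up beside the carbon with the trifluoromethyl group. The saddle point and the minima on both sides were optimised at B3LYP-D3(BJ)/def2-SVP, and every other level here is a single point on those geometries. How high is the barrier at the geometry's own level? What do the other levels give for the same structures?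

Unless something else is named, barriers are counted from the separated molecules and given in electronic energy, in the gas phase, at B3LYP-D3(BJ)/def2-SVP. The geometry's own level places the saddle point at a barrier of 3.0 kcal/mol above the separated molecules, in electronic energy at B3LYP-D3(BJ)/def2-SVP in the gas phase. Two of the single points leave out the dispersion term. The first comes to a barrier of 7.6 kcal/mol above the separated molecules, in electronic energy at B3LYP/6-31G(d)//B3LYP-D3(BJ)/def2-SVP in the gas phase. The second comes to a barrier of 8.6 kcal/mol above the separated molecules, in electronic energy at B3LYP/def2-SVP//B3LYP-D3(BJ)/def2-SVP in the gas phase. The next two single points carry the dispersion term on other basis sets. One of them yields a barrier of 2.0 kcal/mol above the separated molecules, in electronic energy at B3LYP-D3(BJ)/6-31G(d)//B3LYP-D3(BJ)/def2-SVP in the gas phase. The other yields a barrier of 6.2 kcal/mol above the separated molecules, in electronic energy at B3LYP-D3(BJ)/def2-TZVP//B3LYP-D3(BJ)/def2-SVP in the gas phase. The remaining single point stands at a barrier of 7.5 kcal/mol above the separated molecules, in electronic energy at M06-2X/6-311+G(d,p)//B3LYP-D3(BJ)/def2-SVP in the gas phase.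

Now the reaction energies, taken level by level in the same order. The geometry's own level has a reaction energy that comes to -118.7 kcal/mol between the separate, relaxed molecules of the two sides, in electronic energy at B3LYP-D3(BJ)/def2-SVP in the gas phase. The first single point has a reaction energy that comes to -111.7 kcal/mol between the separate, relaxed molecules of the two sides, in electronic energy at B3LYP/6-31G(d)//B3LYP-D3(BJ)/def2-SVP in the gas phase. The second has a reaction energy that comes to -111.8 kcal/mol between the separate, relaxed molecules of the two sides, in electronic energy at B3LYP/def2-SVP//B3LYP-D3(BJ)/def2-SVP in the gas phase. The third has a reaction energy that comes to -118.6 kcal/mol between the separate, relaxed molecules of the two sides, in electronic energy at B3LYP-D3(BJ)/6-31G(d)//B3LYP-D3(BJ)/def2-SVP in the gas phase. The fourth has a reaction energy that comes to -108.6 kcal/mol between the separate, relaxed molecules of the two sides, in electronic energy at B3LYP-D3(BJ)/def2-TZVP//B3LYP-D3(BJ)/def2-SVP in the gas phase. The fifth has a reaction energy that comes to -118.3 kcal/mol between the separate, relaxed molecules of the two sides, in electronic energy at M06-2X/6-311+G(d,p)//B3LYP-D3(BJ)/def2-SVP in the gas phase.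

What remains is the size and direction of each shift in the barrier against the geometry's own level, along with the share of the dispersion term. From B3LYP-D3(BJ)/def2-SVP to B3LYP/6-31G(d)//B3LYP-D3(BJ)/def2-SVP the barrier, counted from the separated molecules, rises by 4.6 kcal/mol; both barriers are in electronic energy in the gas phase. At B3LYP-D3(BJ)/def2-SVP, in electronic energy, the D3(BJ) dispersion term lowers the barrier, counted from the separated molecules, by 5.6 kcal/mol. Next, from B3LYP-D3(BJ)/def2-SVP to B3LYP-D3(BJ)/6-31G(d)//B3LYP-D3(BJ)/def2-SVP the barrier, counted from the separated molecules, moves by 1.0 kcal/mol: the two values count as about the same; both barriers are in electronic energy in the gas phase. For the single point after that, from B3LYP-D3(BJ)/def2-SVP to B3LYP-D3(BJ)/def2-TZVP//B3LYP-D3(BJ)/def2-SVP the barrier, counted from the separated molecules, rises by 3.2 kcal/mol; both barriers are in electronic energy in the gas phase. Finally, from B3LYP-D3(BJ)/def2-SVP to M06-2X/6-311+G(d,p)//B3LYP-D3(BJ)/def2-SVP the barrier, counted from the separated molecules, rises by 4.5 kcal/mol; both barriers are in electronic energy in the gas phase.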